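The azide `CS(=O)(=O)[N:9]=[N+:5]=[N-:6]` carries a methanesulfonyl group on N9, the nitrogen at one end of its three-nitrogen chain. N5 stands in the middle and N6 is the bare terminal nitrogen. The sulfur bears two oxygens and a methyl group. The alkyne `CO[C:4]#[C:1]C` has two different ends: C4 bears a methoxy group through its oxygen, and C1 bears a methyl group. Neither alkyne carbon carries a hydrogen.

Which nitrogen meets which carbon? Each product is a five-membered ring holding three nitrogens and two carbons, and two pairings lead to such a ring. One pairing brings the methoxy-bearing carbon to the substituted nitrogen, as drawn in `CS(=O)(=O)[N:9]=[N+:5]=[N-:6].CO[C:4]#[C:1]C>>CO[c:4]1[n:9](S(C)(=O)=O)[n:5][n:6][c:1]1C`, with N9-C4 and N6-C1 as the new bonds. The other brings it to the terminal nitrogen, as drawn in `CS(=O)(=O)[N:9]=[N+:5]=[N-:6].CO[C:4]#[C:1]C>>CO[c:4]1[n:6][n:5][n:9](S(C)(=O)=O)[c:1]1C`, with N9-C1 and N6-C4 as the new bonds. In both products the sulfonyl group stays on N9, and the methoxy and methyl groups stay on their carbons.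

Which pairing should have the lower barrier? The forecaster reasoned that the sulfonyl group would pull density out of the azide and lower its empty orbital, so the azide should act as the acceptor. It reasoned that the oxygen lone pair would push density into the triple bond, so the alkyne should act as the donor. The forecaster expected that the filled alkyne orbital and the empty azide orbital would control the outcome. It reasoned that C1 would carry the largest coefficient in the filled orbital, while N6 would carry the acceptor character of the empty one. The forecaster expected that large coefficient would meet large coefficient, with C1 bonding to N6 and C4 closing to N9. The forecaster expected that the path with the methoxy-bearing carbon at the substituted nitrogen would have the lower barrier, and it guessed how wide the gap to the other path would be.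

Energies are given in electronic energy at ωB97M-V/def2-TZVP//B3LYP-D3(BJ)/def2-SVP in the gas phase and a barrier is counted from the separated molecules, unless something else is named. The blind forecast that the methoxy-bearing carbon at substituted nitrogen path would have the lower barrier holds: the barrier in electronic energy above the separated molecules at ωB97M-V/def2-TZVP//B3LYP-D3(BJ)/def2-SVP in the gas phase on the methoxy-bearing carbon at substituted nitrogen path, 14.9 kcal/mol, is lower than that on the methoxy-bearing carbon at terminal nitrogen path, 22.0 kcal/mol. As for the size of the gap, the blind forecast of 4.0 kcal/mol for the gap by which the methoxy-bearing carbon at substituted nitrogen path would lie below the other, both barriers taken in electronic energy above the separated molecules at ωB97M-V/def2-TZVP//B3LYP-D3(BJ)/def2-SVP in the gas phase, came out 3.1 kcal/mol too small.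

What do the two saddle points look like? With the methoxy-bearing carbon going to the substituted nitrogen, the optimised structure has N9-C4 at 2.57 Å and N6-C1 at 2.02 Å at the transition state of the methoxy-bearing carbon at substituted nitrogen path. With that carbon going to the terminal nitrogen, the saddle point shows N9-C1 at 2.31 Å and N6-C4 at 2.14 Å at the transition state of the methoxy-bearing carbon at terminal nitrogen path.

Both saddle points are now in view, and the two paths can be set against each other. The methoxy-bearing carbon at substituted nitrogen path is favoured over the methoxy-bearing carbon at terminal nitrogen path, of the paths computed. In figures, the barrier in electronic energy above the separated molecules at ωB97M-V/def2-TZVP//B3LYP-D3(BJ)/def2-SVP in the gas phase of the methoxy-bearing carbon at substituted nitrogen path lies 7.1 kcal/mol below that of the methoxy-bearing carbon at terminal nitrogen path.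

Where do the two transition states differ? The bond orders are of Wiberg's kind, in the IAO basis, at B3LYP-D3(BJ)/def2-SVP. How far have the forming bonds come? The mean share of their change in bond order that the two forming bonds have made at the transition state of the methoxy-bearing carbon at terminal nitrogen path, 20%, and that at the transition state of the methoxy-bearing carbon at substituted nitrogen path, 19%, are about the same, and the transition state is early in both paths.

Does one new bond run ahead of its partner? N6-C1 is further along than N9-C4 at the transition state of the methoxy-bearing carbon at substituted nitrogen path. The synchronicity of the two paths comes next: the synchronicity at the transition state of the methoxy-bearing carbon at terminal nitrogen path, 0.88, is larger than that at the transition state of the methoxy-bearing carbon at substituted nitrogen path, 0.54.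

The two products differ as well: the reaction energy in electronic energy between the separate, relaxed molecules of the two sides at ωB97M-V/def2-TZVP//B3LYP-D3(BJ)/def2-SVP in the gas phase on the methoxy-bearing carbon at substituted nitrogen path, -69.3 kcal/mol, is higher than that on the methoxy-bearing carbon at terminal nitrogen path, -74.5 kcal/mol.

For the two saddle points there is also a second pair of barriers: the barrier in electronic energy above the separated molecules at B3LYP-D3(BJ)/def2-SVP in the gas phase on the methoxy-bearing carbon at terminal nitrogen path, 14.9 kcal/mol, is higher than that on the methoxy-bearing carbon at substituted nitrogen path, 7.3 kcal/mol.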